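The forecaster's first thought was that the dipole would insert into the carbon-hydrogen bond next to the hydroxyl group. I keep that in mind and read the structures myself. The reactants are `C[CH2:5]O` and `C[C-:8]=[N+:6]=[CH:3]C`. The product is `C/[C:8](=[N:6]/[CH2:3]C)[CH:5](C)O`. C5 carries H5, a methyl group and the hydroxyl group. C8 bears the formal negative charge, N6 the positive one, and C3 sits on the other side of N6. I list the changes. C5-C8 forms. C3-H5 forms. C5-H5 breaks. The reacting atoms are C5, H5, C3, N6 and C8, a ring of five atoms at the transition state.

Now the forecast. The forecaster reasoned that H5 would leave C5 as a hydride-like unit and go to C3. It reasoned that the hydroxyl and methyl groups on C5 should steady positive character there, which should bring the barrier down against a plain hydrocarbon. The forecaster thought that the methyl group on C8 would help the new carbon-carbon bond. It expected a cost all the same, since a strong carbon-hydrogen bond would have to break while the dipole would have to bend into the cyclic array. The forecaster pictured C5-H5 as stretched well past a normal length at the saddle point. It expected C5-C8 to be still long there. With one bond partly broken and the other only beginning, the forecaster concluded that the transition state should be central.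

The saddle point and the energies are the RGD1 data set's: electronic energies at B3LYP-D3/TZVP in the gas phase, each side as the set optimised it, each molecule on its own. The set assigned the saddle point to this reaction with a trained classifier and reports no path followed from it at a DFT level. Bond orders (Wiberg, IAO basis) and IAO charges are ours, at B3LYP-D3(BJ)/def2-SVP on the set's geometries.

I take the geometry before any energy. I ask about the carbon-carbon contact, and the optimised saddle point has C5-C8 at 2.65 Å at the transition state. On that distance: the forecast of 2.30 Å for C5-C8 was 0.35 Å too short. Next the hydrogen. It sits between two carbons, and C5-H5 at the transition state, 1.45 Å, is longer than C3-H5, 1.34 Å. For the breaking bond, the blind forecast of 1.32 Å for C5-H5 at the transition state was 0.13 Å too short, which counts as a hit.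

Lengths are one measure. Bond orders are another. I commit to them next. Between the new bonds, the bond order of C3-H5 at the transition state, 0.49, is larger than that of C5-C8, 0.27. The breaking bond shows a C5-H5 bond order of 0.46 at the transition state. As shares of each bond's change: C3-H5 stands at 52% of its change in bond order, and C5-H5 stands at 52% of its change in bond order. For the carbon-carbon bond, C5-C8 stands at 28% of its change in bond order. At the transition state, C3-H5 is further along than C5-C8. One figure for all three: on average the three forming and breaking bonds stand at 44% of their change in bond order at the transition state. The bond that only changes its order gets a look too, and the calculation finds a C3-N6 bond order of 1.16. Where the saddle point stands between the two sides is the next question. The blind forecast that the transition state would be central holds: the transition state is central.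

Now the energies. The two sides compared give a reaction energy of -44.5 kcal/mol. The way back has an 85.3 kcal/mol reverse barrier above the product. The forward climb comes out as a barrier of 40.8 kcal/mol above the separate reactants. Concerning that height, the blind forecast of 29.0 kcal/mol for the barrier was 11.8 kcal/mol too low.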